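Four atoms in a ring. That was the forecaster's first thought on seeing `C=[CH:5][CH2:9][C@@:2](N)(O)[NH:6]C` go to `N[C:2](O)=[CH2:9]` and `C=[CH:5][NH:6]C`. I retrace its reasoning before I look at any number.

What the drawing says. N6 sits on C2, next to an amino and a hydroxyl group. C2 is bonded to C9, and C9 to C5, the inner carbon of the vinyl group. N6-C5 forms. C9-C5 breaks. C2-N6 breaks. C2-C9 rises to a double bond. The reacting atoms are N6, C2, C9 and C5.

Now the forecast. The forecaster reasoned that a shift across so small a ring would have poor orbital overlap and should be costly. It thought the amino and hydroxyl groups on C2 would steady positive charge there as the nitrogen leaves. It reasoned that this help should bring the cost down somewhat. The forecaster argued that charge separation would stay expensive without a surrounding medium, so the barrier should remain high. For the geometry, the forecaster pictured both breaking bonds stretched beyond their normal lengths but still unsevered. It expected the stretch of the carbon-nitrogen bond to be a little greater than that of the carbon-carbon bond. The forecaster judged that bond making and bond breaking would go along with neither end in command, so the saddle point should lie midway.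

I move to the calculation. I start with geometry. I take the leaving nitrogen. The path starts with C2-N6 at 1.47 Å at the reactant end of the path. The optimised saddle point has C2-N6 at 2.06 Å at the transition state. On that distance, the forecast of 2.10 Å for C2-N6 is 0.04 Å longer than the calculated value and counts as a hit.

Next the carbon-carbon bond. The starting minimum shows C9-C5 at 1.50 Å at the reactant end of the path. At the top I find C9-C5 at 1.61 Å at the transition state. The forecast of 2.05 Å for C9-C5 is 0.44 Å longer than the calculated value.

The new bond is there too, with N6-C5 at 1.57 Å. The mode at the top has a single imaginary frequency of 407i cm-1, and of the stretching of the three forming and breaking bonds in the imaginary mode, C2-N6 makes up 71%.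

How far has each bond come? A convention is needed: bond orders are Wiberg bond orders in the IAO basis and charges are IAO charges, at B3LYP-D3(BJ)/def2-SVP. Then N6-C5 has made 73% of its change in bond order at the transition state. Also, C2-N6 has made 62% of its change in bond order. And C9-C5 has made 17% of its change in bond order. As for the sequence, along the path C2-N6 changes before C9-C5. Over all of them, the three forming and breaking bonds have made 51% of their change in bond order on average at the transition state. Where the saddle point stands on the path: the blind forecast that the transition state would be central holds: this is a central transition state.

Now the height. I fix the terms once: unless something else is named, an energy here is an electronic energy at M06-2X/def2-TZVP on geometries from B3LYP-D3(BJ)/def2-SVP in the gas phase, and a barrier is counted from the minimum at the reactant end of the path. The ends of the path are separated by an 8.3 kcal/mol reaction energy in electronic energy between the minima at the two ends of the path at M06-2X/def2-TZVP//B3LYP-D3(BJ)/def2-SVP in the gas phase. The climb comes out as a barrier of 74.4 kcal/mol in electronic energy above the minimum at the reactant end of the path at M06-2X/def2-TZVP//B3LYP-D3(BJ)/def2-SVP in the gas phase. For this number, the blind forecast of 52.0 kcal/mol for the barrier in electronic energy above the minimum at the reactant end of the path at M06-2X/def2-TZVP//B3LYP-D3(BJ)/def2-SVP in the gas phase lies 22.4 kcal/mol under the calculated value.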